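What could the forecaster see, and what was hidden from it? It saw the drawn structures, the bonds that change, and what was asked. It saw no energy, no distance and no bond order.

The structures themselves say this much. The reactant `[H]/N=[C:5]1/[C:2](C)=[C:3](N)[CH:9]1C` is a ring of four carbon atoms: C5, C2, C3 and C9. C5 bears an imine nitrogen outside the ring, C2 a methyl group, C3 an amino group, C9 a methyl group and a hydrogen. In the product `C[C:2](/[C:3](N)=[CH:9]/C)=[C:5]=N` the ring is open. C9-C5 breaks. C9-C3 rises to a double bond, C3-C2 drops to a single bond, and C5-C2 rises to a double bond, so C5 ends up doubly bonded on both sides, to C2 and to nitrogen.

How high would the barrier be? The forecaster reasoned that this is an electrocyclic opening of a cyclobutene, with the breaking bond opposite the ring double bond. It expected a plain ring of this kind to set the starting value. The forecaster argued that C5 would need little rehybridization (a mistake, since C5 goes from trigonal to linear), and that its imine pi system could mix with the breaking bond. It thought that the amino group on C3 and the methyl group on C9 would help as well, so the barrier should come out below that of the plain ring.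

Where would the transition state sit? The forecaster judged that the cumulated product would be an uncomfortable one, so the saddle point should lie midway. From that it guessed a length for the stretched bond, one that would go with a sigma bond partly gone.

What has to be known now? The geometry comes up for inspection. The calculation gives a C9-C5 distance of 1.56 Å at the reactant end of the path and a C9-C5 distance of 2.18 Å at the transition state. How is the bonding counted? Here the bond orders are of Wiberg's kind, in the IAO basis and the charges are IAO charges, at B3LYP-D3(BJ)/def2-SVP. At the saddle point the calculation finds a C9-C5 bond order of 0.43 at the transition state, and C9-C5 has made 57% of its change in bond order. Around the ring it finds a C9-C3 bond order of 1.28, a C3-C2 bond order of 1.28 and a C5-C2 bond order of 1.40. As for the course of the path, the path runs in one stage.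

The energy needs a convention: unless something else is named, an energy here is an electronic energy at ωB97M-V/def2-TZVP on geometries from B3LYP-D3(BJ)/def2-SVP in the gas phase, and a barrier is counted from the minimum at the reactant end of the path. The calculation gives a barrier of 34.3 kcal/mol in electronic energy above the minimum at the reactant end of the path at ωB97M-V/def2-TZVP//B3LYP-D3(BJ)/def2-SVP in the gas phase. For the whole step it gives a reaction energy of 11.9 kcal/mol in electronic energy between the minima at the two ends of the path at ωB97M-V/def2-TZVP//B3LYP-D3(BJ)/def2-SVP in the gas phase.

Now the guesses, one at a time. On the stretched bond: the blind forecast of 2.15 Å for C9-C5 at the transition state came out 0.03 Å too short, which counts as a hit. On the place of the saddle point: the blind forecast that the transition state would be central holds: the transition state is central. On the height: the blind forecast of 28.0 kcal/mol for the barrier in electronic energy above the minimum at the reactant end of the path at ωB97M-V/def2-TZVP//B3LYP-D3(BJ)/def2-SVP in the gas phase came out 6.3 kcal/mol too low.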